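The forecaster could see the structures, the bonds that change and what was asked; it could see no number of the calculation. The reaction as drawn is `C[C:7](CC#N)=[CH2:4].Clc1ccc([C:10](=[O:6])[O:2][OH:3])cc1>>C[C@@:7]1(CC#N)[CH2:4][O:3]1.Clc1ccc([C:10]([OH:6])=[O:2])cc1`.

The step drawn here, read from left to right, is an epoxidation of an alkene by a peracid (the Prilezhaev reaction).

Partner A is `[CH2:4]=[C:7](C)CC#N`, which bears C4 and C7, and partner B is `[O:6]=[C:10]([O:2][OH:3])c1ccc(Cl)cc1`, which bears O2, O3, O6, H3 and C10. C7 carries a methyl group and a cyanomethyl group, and C4 is a bare methylene end. O3 bears H3 and is joined to O2, and O2 and O6 both sit on C10. As drawn, C4-O3, C7-O3 and H3-O6 form, while O3-O2 and O3-H3 break. C4-C7 drops to a single bond, O2-C10 rises to a double bond and C10-O6 drops to a single bond.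

What might a reader of these structures alone say about the barrier? The forecaster expected the methyl group on C7 to donate electrons and the cyanomethyl group to pull density away. It reasoned that partner A would be only modestly electron-rich and that partner B would be a reasonably good oxygen donor. From those two judgements the forecaster guessed a barrier height.

And the geometry of the transition state? The forecaster expected O3 to lean toward C4, so C7-O3 should stay clearly longer than C4-O3. The peroxide bond O3-O2 should be only moderately stretched at that point. The forecaster reasoned that a strongly exothermic step should give a transition state resembling the reactants; it concluded that the transition state would be early.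

How high is the climb? Unless something else is named, barriers are counted from the separated molecules and given in electronic energy, in the gas phase, at ωB97M-V/def2-TZVP//B3LYP-D3(BJ)/def2-SVP. What does it take to bring the two partners to the transition state? The 1.7 kcal/mol of electronic energy to distort partner A, the 27.7 kcal/mol of electronic energy to distort partner B and the electronic interaction energy of -18.0 kcal/mol between them add up to the barrier of 11.4 kcal/mol in electronic energy above the separated molecules at B3LYP-D3(BJ)/def2-SVP in the gas phase. For the barrier itself, the calculation arrives at a 22.4 kcal/mol barrier at ωB97M-V/def2-TZVP//B3LYP-D3(BJ)/def2-SVP in the gas phase, in electronic energy, above the separated molecules. The blind forecast of 17.0 kcal/mol for the barrier in electronic energy above the separated molecules at ωB97M-V/def2-TZVP//B3LYP-D3(BJ)/def2-SVP in the gas phase came out 5.4 kcal/mol too low.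

Next, the new bonds to the carbon atoms. The optimised structure has C7-O3 at 2.07 Å at the transition state. The forecast of 2.25 Å for C7-O3 came out 0.18 Å too long. C4-O3 at the transition state, 2.07 Å, and C7-O3, 2.07 Å, are about the same.

What of the peroxide bond? Along the path it goes from O3-O2 at 1.42 Å at the reactant end of the path to O3-O2 at 1.84 Å at the transition state. The forecast of 1.87 Å for O3-O2 came out 0.03 Å too long, which counts as a hit.

Where is H3 at this point? H3-O6 at the transition state, 1.58 Å, is longer than O3-H3, 1.02 Å.

How does charge move between the partners? By bond order is meant the Wiberg bond order in the IAO basis, by charge the IAO charge, at B3LYP-D3(BJ)/def2-SVP. Partner A has given up 0.33 e of charge at the transition state, and partner B has taken up 0.33 e of charge at the transition state. For the frontier orbitals, the gap from the HOMO of partner A to the LUMO of partner B at B3LYP-D3(BJ)/def2-SVP, 5.4 eV, is smaller than the gap from the HOMO of partner B to the LUMO of partner A at B3LYP-D3(BJ)/def2-SVP, 7.0 eV.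

What has become of the drawn double bonds? The alkene carbons keep a bond order of 1.49 for C4-C7 at the transition state. In the carboxyl part the structure shows a bond order of 1.31 for O2-C10 and a bond order of 1.54 for C10-O6.

How far has each changing bond come, and how many stages does the path have? The path has a single stage. On the carbon side, C4-O3 has made 35% of its change in bond order at the transition state, and C7-O3 has made 31% of its change in bond order. For the peroxide bond, O3-O2 has made 47% of its change in bond order. Around H3, H3-O6 has made 17% of its change in bond order, and O3-H3 has made 13% of its change in bond order. Along the path H3-O6 and O3-H3 change together, and along the path O3-O2 changes before O3-H3. The several forming and breaking bonds have made 29% of their change in bond order on average at the transition state. The blind forecast that the transition state would be early holds: this is an early transition state.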